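How high is the barrier of this step, when one saddle point can be quoted with several different numbers?

All those numbers can be correct, so let us begin with the drawing and work toward them. Here is the step: `c1ccc(-[c:3]2nc[cH:8][n:2][n:7]2)cc1.CC[C:4]#[CH:9]>>CC[c:4]1[c:3](-c2ccccc2)nc[cH:8][cH:9]1.[N:2]#[N:7]`. The first molecule is a six-membered ring with three nitrogens. C3 carries the phenyl group and stands between N7 and the third ring nitrogen. C8 carries a hydrogen and is bonded to N2, and N2 is bonded to N7. On the alkyne, C4 carries the ethyl group and C9 carries a hydrogen. Two bonds form, C3-C4 and C8-C9. C3-N7 and N2-C8 break, and N2 and N7 leave as dinitrogen.

A forecaster looking only at these structures would start with the ring. The forecaster reasoned that the three ring nitrogens would lower its empty orbital. The forecaster judged the orbital match only moderate with an unactivated terminal alkyne as partner. The forecaster concluded that the barrier should be that of a triazine meeting a simple alkyne. The step was expected to release energy. It reasoned that the new pyridine ring should be far more stable than the nitrogen-rich ring. It reasoned that the triple bond of dinitrogen would add to that gain.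

The step drawn here, read from left to right, is a Diels-Alder reaction of a triazine or pyridazine with an alkyne in which dinitrogen leaves in the same kinetic step.

From the saddle point the path followed at this level leads down to the aromatic ring and N2 and passes the bicyclic adduct's geometry without stopping at a minimum.

Now we can put numbers on it. The level is ωB97M-V/def2-TZVP//B3LYP-D3(BJ)/def2-SVP in the gas phase and the energies are given in electronic energy, unless something else is named; a barrier is counted from the separated molecules.

The saddle point stands at a barrier in electronic energy above the separated molecules at ωB97M-V/def2-TZVP//B3LYP-D3(BJ)/def2-SVP in the gas phase that comes to 23.4 kcal/mol. On that height, the blind forecast of 28.0 kcal/mol for the barrier in electronic energy above the separated molecules at ωB97M-V/def2-TZVP//B3LYP-D3(BJ)/def2-SVP in the gas phase lies 4.6 kcal/mol over the calculated value.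

Now change only the level: on the geometries optimised at B3LYP-D3(BJ)/def2-SVP, the saddle point's and those of the minima on both sides, the barrier in electronic energy above the separated molecules in the gas phase comes to 19.1 kcal/mol at B3LYP-D3(BJ)/def2-SVP, 22.3 kcal/mol at B3LYP-D3(BJ)/def2-TZVP, 20.6 kcal/mol at M06-2X/6-31G(d), 22.3 kcal/mol at ωB97X-D/def2-SVP and 23.4 kcal/mol at ωB97M-V/def2-TZVP. Each of these can also be read as a shift. Start with the same functional: set against B3LYP-D3(BJ)/def2-SVP, B3LYP-D3(BJ)/def2-TZVP//B3LYP-D3(BJ)/def2-SVP raises the barrier, counted from the separated molecules, by 3.2 kcal/mol, both in electronic energy in the gas phase. Next, set against B3LYP-D3(BJ)/def2-SVP, M06-2X/6-31G(d)//B3LYP-D3(BJ)/def2-SVP raises the barrier, counted from the separated molecules, by 1.5 kcal/mol, both in electronic energy in the gas phase. The third comparison runs the same way: set against B3LYP-D3(BJ)/def2-SVP, ωB97X-D/def2-SVP//B3LYP-D3(BJ)/def2-SVP raises the barrier, counted from the separated molecules, by 3.2 kcal/mol, both in electronic energy in the gas phase.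

One last set of comparisons remains. Going from the gas phase to a conductor-like polarizable continuum model of acetonitrile at B3LYP-D3(BJ)/def2-SVP, in electronic energy, moves the barrier, counted from the separated molecules, by 0.8 kcal/mol, which counts as about the same. With the other model, going from the gas phase to the SMD (solvation model based on density) continuum model of acetonitrile at B3LYP-D3(BJ)/def2-SVP, in electronic energy, raises the barrier, counted from the separated molecules, by 2.0 kcal/mol. For toluene, going from the gas phase to a conductor-like polarizable continuum model of toluene at B3LYP-D3(BJ)/def2-SVP, in electronic energy, moves the barrier, counted from the separated molecules, by 0.5 kcal/mol, which counts as about the same. With its other model, going from the gas phase to the SMD (solvation model based on density) continuum model of toluene at B3LYP-D3(BJ)/def2-SVP, in electronic energy, raises the barrier, counted from the separated molecules, by 2.4 kcal/mol.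

That leaves the place where the step leads. The path ends in a -92.4 kcal/mol reaction energy in electronic energy between the minima at the two ends of the path at ωB97M-V/def2-TZVP//B3LYP-D3(BJ)/def2-SVP in the gas phase. Beside it stands a -88.6 kcal/mol reaction energy in electronic energy between the minima at the two ends of the path at B3LYP-D3(BJ)/def2-SVP in the gas phase. The calculation also gives a -95.6 kcal/mol reaction energy in electronic energy between the separate, relaxed molecules of the two sides at ωB97M-V/def2-TZVP//B3LYP-D3(BJ)/def2-SVP in the gas phase. The blind forecast of -72.0 kcal/mol for the reaction energy in electronic energy between the separate, relaxed molecules of the two sides at ωB97M-V/def2-TZVP//B3LYP-D3(BJ)/def2-SVP in the gas phase lies 23.6 kcal/mol over the calculated value.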